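`C[N+:7]([C-:5](c1ccccc1F)[CH:3]=[CH2:2])=[CH2:6]`

On the left of the arrow, N7 bears a methyl group and is joined to two carbons: C6, a methylene end held by a double bond, and C5, held by a single bond. C5 carries a vinyl group, made of C3 and its methylene end C2, and a phenyl ring with a fluorine atom on the ring position next to the point of attachment: `C[N+:7]([C-:5](c1ccccc1F)[CH:3]=[CH2:2])=[CH2:6]>>C[N:7]1[C:5](c2ccccc2F)=[CH:3][CH2:2][CH2:6]1`. As drawn, from left to right, this step is a 1,5-electrocyclisation of a C-vinyl azomethine ylide.

Where do the formal charges stand? In `[CH2:2]=[CH:3][C-:5](c1ccccc1F)[N+:7](=[CH2:6])C` the positive charge sits on N7 and the negative charge on C5, and the molecule as a whole is neutral.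

What links the two ends that can meet? The atoms C6, N7, C5, C3 and C2 form an open chain. C6 and C2 are its two termini, each with two hydrogens, and C3 in the chain bears one hydrogen.

Which bonds change? C6-C2 forms, joining the two termini, and it is the one new bond of the step. C5-C3 rises to a double bond. N7-C6 drops to a single bond, and C3-C2 drops to a single bond. No atom leaves the molecule, and the fluorinated ring stays on C5.

What is new in the product? `C[N:7]1[CH2:6][CH2:2][CH:3]=[C:5]1c1ccccc1F` holds a five-membered ring of one nitrogen and four carbons. N7 is now a neutral nitrogen with three single bonds, C5 bears the fluorinated ring and a double bond to C3, and C6 and C2 are methylene groups of the ring.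

Geometries from B3LYP-D3(BJ)/def2-SVP; on them electronic energies in the gas phase, barriers from the reactant at its lowest located minimum. Between B3LYP/def2-SVP and B3LYP-D3(BJ)/def2-SVP this step's barrier moves by +0.1 kcal/mol: from 11.9 kcal/mol to 12.0 kcal/mol. Of its class 93 steps are computed alike: for them that move has a median of -0.5 kcal/mol, and eight of ten lie between -1.0 kcal/mol and +0.1 kcal/mol: this step lies at the upper edge of that span. Between B3LYP/def2-SVP and B3LYP-D3(BJ)/def2-SVP the class's median move is small, -0.5 kcal/mol: on a next step of this class computed alike it is the allowance that counts: 0.6 kcal/mol around the barrier at B3LYP/def2-SVP with the median added, as in eight of ten or more of these steps. For this step too the sum came within the allowance: 11.4 kcal/mol, 0.6 kcal/mol from its barrier at B3LYP-D3(BJ)/def2-SVP; without the median added the miss is 0.1 kcal/mol; this step is itself among the 93 steps counted.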